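The ring of atoms in which the bonds change is the place to start, and the reaction as drawn shows which atoms those are: `CC(=O)[C:6]#[N+:4][N-:2]C.N#CC[N:9]=[CH2:5]>>CC(=O)[C:6]1=[N:4][N:2](C)[CH2:5][N:9]1CC#N`. As drawn, from left to right, this step is a 1,3-dipolar cycloaddition of a nitrile imine to an imine. The reacting atoms at the saddle point form a ring of five: C6, N4 and N2 from one molecule, C5 and N9 from the other.

The nitrile imine is `C[N-:2][N+:4]#[C:6]C(C)=O`. Its chain of three reacting atoms runs from C6 through N4 to N2. As drawn, a triple bond joins C6 to N4 and a single bond joins N4 to N2; N4 carries a formal positive charge and N2 a formal negative one. Each end of that chain bears a group. N2 bears a methyl group. C6 bears an acetyl group, so a carbonyl carbon stands directly next to the reacting carbon.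

The imine is `[CH2:5]=[N:9]CC#N`. Its double bond joins C5 and N9. C5 is a plain methylene end, with two hydrogens and no further group. N9 bears a cyanomethyl group: a methylene carbon sits on N9, and the cyano group sits on that carbon, so the nitrile carbon stands two bonds away from N9. The carbonyl and the cyano group are drawn the same on both sides of the reaction.

Now the bonds. Two bonds form between the molecules. C6-N9 is a new bond, joining the carbon that bears the acetyl group to the imine nitrogen. N2-C5 is the other new bond, joining the nitrogen that bears the methyl group to the methylene end. No bond breaks outright. C6-N4 drops to a double bond, and N9-C5 drops to a single bond. N2-N4 is drawn as a single bond on both sides.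

The product is `CC(=O)[C:6]1=[N:4][N:2](C)[CH2:5][N:9]1CC#N`. In it C6, N4, N2, C5 and N9 make up a neutral five-membered ring with three ring nitrogens and two ring carbons. N2 and N4 stand side by side, C5 lies between N2 and N9, and C6 lies between N4 and N9. C6 keeps the acetyl group, N2 keeps the methyl group, and N9 keeps the cyanomethyl group.

Counted from the complex of the two partners, the energies are electronic, at B3LYP-D3(BJ)/def2-SVP in the gas phase; how far a bond has come is measured by the share made of its change in Wiberg bond order from end to end of the path. The step has a barrier of 6.8 kcal/mol and a reaction energy of -46.3 kcal/mol. The saddle point in numbers: C6-N9 2.18 Å (bond order 0.25) and N2-C5 2.36 Å (bond order 0.21). The 39 steps of its class, computed alike, have a median of 21% for how far the two forming bonds have come at the saddle point, and eight of ten lie between 19% and 24%; here it is 22% on the mean: this step lies inside that span. Up to a reaction energy of -52.4 kcal/mol, their median, these steps make up the more downhill half, with saddle points at a median of 20%; the other half at 22%: 2 points apart, the more downhill half the less far along, but step by step the tie is weak (a correlation of +0.39 between reaction energy and progress; under +0.50): in this class the two halves do not part clearly; this step is of the less downhill half. From class to class: of the 154 classes computed alike, the third whose median reaction energies are the most downhill (-108.0 kcal/mol to -35.0 kcal/mol) has its classes' saddle points at a median of 26%, the middle third 39%, the third at the uphill end (-10.0 kcal/mol to +38.3 kcal/mol) 51%; this step's class, at -52.4 kcal/mol, is of the first third; for related steps textbooks know this direction, the more downhill the earlier the saddle point, as the Hammond postulate. Within 3 points of the median of this step's class: there lie eight of ten or more of its steps, and so much a next step of the class has to allow for.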